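`C/C1[C@@H:5]2N([C@@H](C[C@@H](O)C\C=1)CC)CCc1c2cc(OCc2ccccc2)c(OCc2ccccc2)c1.c1cccc2c1C(=O)N([O:8])C2=O`

A: The bonds in play are C5-H5 and H5-O8, in this reaction: `C/C1[C@@H:5]2N([C@@H](C[C@@H](O)C\C=1)CC)CCc1c2cc(OCc2ccccc2)c(OCc2ccccc2)c1.c1cccc2c1C(=O)N([O:8])C2=O>>c1ccccc1COc1c(cc2c([C:5]3N([C@H](CC)C[C@H](C/C=C\3C)O)CC2)c1)OCc1ccccc1.c1ccc2c(c1)C(N([OH:8])C2=O)=O`. C5-H5 breaks. H5-O8 forms.

B: What sits on C5?

A: Three neighbours besides H5: the ring nitrogen, a carbon of the benzene ring that carries the two benzyloxy groups, and the alkene carbon that bears a methyl group.

B: The ethyl and hydroxyl groups on the other ring?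

A: Neither holds an atom of the two bonds that change.

B: And O8?

A: It is bonded to the nitrogen of the phthalimide oxyl, and that nitrogen stands between two carbonyl groups.

B: Then what kind of step do we have?

A: This is a hydrogen atom transfer to the phthalimide N-oxyl radical.

B: What are the two bonds like? Begin with the substrate.

A: In the reactant the calculation shows C5-H5 of length 1.10 Å at the path's reactant end.

B: How long are both at the saddle point?

A: The optimised structure shows lengths of 1.55 Å for H5-O8 and 1.20 Å for C5-H5 in the transition structure.

B: And in the product?

A: There we find H5-O8 of length 0.98 Å at the path's product end.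

B: With those neighbours on C5, how much energy does it take to move H5 over to O8?

A: For the energies, the scale is gas-phase electronic energy, from the complex of both partners. Both energies and geometries are those of OrbMol v2 (a neural network potential). The potential imitates ωB97M-V with def2-TZVPD. Every electronic energy holds a correction from a small network taught on related steps at the potential's target DFT level. The calculation puts the step at a barrier of 12.4 kcal/mol. The start is one located arrangement of the partners, in one conformer, which need not be the lowest.

B: Where does it finish, with `c1c(cccc1)COc1c(OCc2ccccc2)cc2c(c1)CCN1[C]2/C(=C\C[C@@H](C[C@H]1CC)O)C` and `c1cc2C(=O)N(O)C(c2cc1)=O` formed?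

A: Those products come with an energy of reaction of -13.5 kcal/mol, between the minima at either end, with the products together as one complex. The electronic energies include no zero-point energy, while a hydrogen moves in this step. Not drawn is a hydrogen bond at all three points, from a hydroxyl hydrogen that stays on its atom to a carbonyl oxygen (three bonds from O8).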